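The question: in `COC[C@:4]12[CH:10]=[CH:11][C@H:1]([CH2:5][CH2:7]1)[C:3](C#N)=[C:2]2C#N>>COC[c:4]1[cH:10][cH:11][cH:1][c:3](C#N)[c:2]1C#N.[CH2:5]=[CH2:7]`, what becomes of the bonds C4-C7 and C1-C5, what is new in the products, and what barrier does the step have?

The step drawn here, read from left to right, is a retro-Diels-Alder loss of an alkene from a bicyclooctadiene to an arene.

C4-C7 and C1-C5 are the two bonds that break, and no pair of atoms unbonded in the reactant is bonded in the products. The step takes one neutral molecule to two. The reactant `COC[C@:4]12[CH:10]=[CH:11][C@H:1]([CH2:5][CH2:7]1)[C:3](C#N)=[C:2]2C#N` is a bicycle with C4 and C1 as its bridgeheads. Three two-carbon bridges join these atoms: C10 and C11, with a double bond between them; C2 and C3, also doubly bonded; and C7 and C5, singly bonded and carrying two hydrogens each. C4 is bonded to C10, C2 and C7, and C1 to C11, C3 and C5. Each pair of bridges makes a six-membered ring, so the reactant holds three such rings.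

C4 carries a methoxymethyl group and no hydrogen, while C1 carries one hydrogen. C2 and C3 each carry a cyano group, and C10 and C11 one hydrogen each. C4 and C1 are the two stereocentres as drawn.

With C4-C7 and C1-C5 broken, C4, C10, C11, C1, C3 and C2 make up a single ring of six carbons. In that ring C4-C10, C4-C2, C11-C1 and C1-C3 gain double-bond character, and the drawn double bonds C10-C11 and C3-C2 drop in order to ring bonds of the arene. C5-C7 rises to a double bond. The new ring of `COC[c:4]1[cH:10][cH:11][cH:1][c:3](C#N)[c:2]1C#N` is a benzene ring with three neighbouring substituents, the methoxymethyl group on C4 and the cyano groups on C2 and C3, and C5 and C7 leave as ethene, `C=C`.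

B3LYP-D3(BJ)/def2-SVP for energies, geometries and harmonic frequencies alike, an ideal gas at 298.15 K and 1 atm; in this class one molecule passes through the saddle point, and barriers count from the reactant at its lowest located minimum.

From electronic to Gibbs free energy a barrier adds three changes: zero-point energy, thermal enthalpy, and entropy times minus the temperature.

A correction of -3.3 kcal/mol leads from 29.3 kcal/mol in electronic energy to 26.0 kcal/mol in free energy.

The entropy term alone comes to -0.9 kcal/mol: a single molecule keeps its translation and nearly all its rotation on the way to the saddle point.

Over 113 counted reactions of the class: a median of -3.0 kcal/mol, -3.4 kcal/mol to -2.7 kcal/mol for four in five; here it lies inside that range.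

What to try on a further reaction of the class: take off 3.0 kcal/mol, allow a margin of 0.4 kcal/mol; at least four cases in five stayed inside that.

Here: 29.3 kcal/mol less 3.0 kcal/mol leaves 26.3 kcal/mol, against 26.0 kcal/mol computed: 0.3 kcal/mol apart, inside the margin.

How often such an estimate holds was counted on some computed cases of the class; for further cases it may hold less often.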